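The methoxy member: `C[C:7](C)=[C:4]=O.CO[C:5]#[C:9]C>>CO[C:5]1=[C:9](C)[C:7](C)(C)[C:4]1=O`. The 2-furyl member: `C[C:7](C)=[C:4]=O.C[C:9]#[C:5]c1ccco1>>C[C:7]1(C)[C:4](=O)[C:5](c2ccco2)=[C:9]1C`.

As drawn, from left to right, either reaction is a [2+2] cycloaddition of a ketene with an alkyne to a cyclobutenone.

Both reactions start from the same ketene, `C[C:7](C)=[C:4]=O`, in which C7 carries two methyl groups and is double-bonded to C4, and C4 carries the carbonyl oxygen. The other reactant in each is an internal alkyne with a methyl group on C9. Two new bonds form in each reaction: C7-C9 and C4-C5. C7-C4 drops to a single bond, and the triple bond C5-C9 is drawn as a double bond in the product. The one group that is changed sits on C5, directly on a reacting atom of the new bond C4-C5. In the methoxy member, the alkyne `C[C:9]#[C:5]OC` has a methoxy group on C5, bound through its oxygen. In the 2-furyl member, the alkyne `C[C:9]#[C:5]c1ccco1` has a 2-furyl group on C5, a five-membered ring with one oxygen, bound through the ring carbon next to that oxygen. The products, `CO[C:5]1=[C:9](C)[C:7](C)(C)[C:4]1=O` for the methoxy member and `C[C:9]1=[C:5](c2ccco2)[C:4](=O)[C:7]1(C)C` for the 2-furyl member, are cyclobutenones: a four-membered ring of C4, C5, C9 and C7, with the carbonyl at C4, two methyl groups at C7, a methyl group at C9 and the changed group at C5.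

The level and the medium stay the same throughout: B3LYP-D3(BJ)/def2-SVP, in the gas phase; at 1.0 kcal/mol or less a gap counts as too close to call; no structure is optimised anew for the other kind of energy: geometries and harmonic frequencies are those of B3LYP-D3(BJ)/def2-SVP; a barrier means, for both members, the height above the separated molecules; to get the zero-point-corrected energy, the harmonic vibrations' zero-point energy is added to the electronic energy. The barriers in electronic energy are 14.6 kcal/mol for the methoxy member and 19.1 kcal/mol for the 2-furyl member: the two lie 4.5 kcal/mol apart, and the methoxy member has the lower barrier. In the zero-point-corrected energy the calculation gives 15.0 kcal/mol for the methoxy member and 19.3 kcal/mol for the 2-furyl member: the methoxy member has the lower barrier, by 4.3 kcal/mol. The barriers move by +0.4 kcal/mol for the methoxy member and by +0.2 kcal/mol for the 2-furyl member between electronic energy and the zero-point-corrected energy; taken as the 2-furyl member's barrier less the methoxy member's, the gap is +4.5 kcal/mol in electronic energy and +4.3 kcal/mol in the zero-point-corrected energy, a move of 0.2 kcal/mol. For the 60 pairs counted in this class, which 53 reactions make up, by size, the median move is 0.4 kcal/mol for a barrier and 0.2 kcal/mol for a gap, and eight gaps of ten move by 0.4 kcal/mol or less; of the 50 pairs whose gap is called in electronic energy, the order in the zero-point-corrected energy is the same in 47, the reverse in none and too close to call in 3; this pair is among those counted. When a further pair of the class is taken up, the estimate of the gap in the zero-point-corrected energy is the gap in electronic energy, to within 0.4 kcal/mol in eight cases of ten; a single barrier is another matter: its median move, 0.4 kcal/mol, is at least twice the gap's, 0.2 kcal/mol; how true the harmonic treatment is lies outside these numbers. Worked on this pair: a move of 0.2 kcal/mol, within the allowance of 0.4 kcal/mol; the pair's order holds: the methoxy member has the lower barrier in electronic energy and in the zero-point-corrected energy.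

How often such an estimate holds was counted on some computed cases of the class; for further cases it may hold less often.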